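What can be read off the drawings before any energy is known? The ylide `[CH2-:7]/[N+:9](C)=[CH:8]\C#N` is the same in both reactions: C8 bears a cyano group, C7 is a bare methylene end, and N9 between them carries a methyl group. The alkene is `[CH2:1]=[CH:2]C` in the methyl member and `[CH2:1]=[CH:2]C(F)(F)F` in the trifluoromethyl member. The group that varies sits on C2, an atom that gains a bond; C1 is one atom away and unsubstituted. The labelled scheme for the methyl member is `C/[N+:9]([CH2-:7])=[CH:8]/C#N.C[CH:2]=[CH2:1]>>C[N:9]1[CH2:7][C@@H:2](C)[CH2:1][C@@H:8]1C#N`. C8-C1 forms and C7-C2 forms, so a five-membered ring closes.

What would one make of the swap from the structures alone? The forecaster pictured the ylide as a nucleophilic partner whose filled orbital would meet the empty orbital of the alkene. It reasoned that a methyl group should push that empty orbital up and weaken the interaction. The forecaster argued that the trifluoromethyl group would pull the same orbital down and should steady negative charge growing at C2. It thought that the greater size of that group would take something back. The forecaster expected the trifluoromethyl member to have the lower barrier, by a moderate margin.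

An energy needs its convention: what follows is electronic energy at ωB97M-V/def2-TZVP on geometries from B3LYP-D3(BJ)/def2-SVP in the gas phase wherever nothing else is named, with each barrier counted from the separated molecules. The members are compared by their endo transition states, and the exo ones are left out. On the order of the two members, the blind forecast that the trifluoromethyl member would have the lower barrier holds: the barrier in electronic energy above the separated molecules at ωB97M-V/def2-TZVP//B3LYP-D3(BJ)/def2-SVP in the gas phase for the trifluoromethyl member, -2.0 kcal/mol, is lower than that for the methyl member, 4.7 kcal/mol. As for the size of the gap: the blind forecast of 3.0 kcal/mol for the gap by which the trifluoromethyl member would lie below the other, both barriers taken in electronic energy above the separated molecules at ωB97M-V/def2-TZVP//B3LYP-D3(BJ)/def2-SVP in the gas phase, came out 3.7 kcal/mol too small. In the calculation, the barrier in electronic energy above the separated molecules at ωB97M-V/def2-TZVP//B3LYP-D3(BJ)/def2-SVP in the gas phase of the trifluoromethyl member lies 6.7 kcal/mol below that of the methyl member.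

What has to be known next is how each transition state looks, and for that a definition: by bond order is meant the Wiberg bond order in the IAO basis, at B3LYP-D3(BJ)/def2-SVP. The varied group stands on C2. The bond to ask about is C7-C2, and here the share of its change in bond order that C7-C2 has made at the transition state of the methyl member, 31%, is larger than that at the transition state of the trifluoromethyl member, 25%. What of the other forming bond, and of the mean over both? The computed bond orders say that the two members are about the same in the mean share of their change in bond order that the two forming bonds have made and the share of its change in bond order that C8-C1 has made, all at the transition state. Within the trifluoromethyl member, C8-C1 and C7-C2 are about equally far along at the transition state of the trifluoromethyl member. How evenly do the bonds change? On that measure the synchronicity at the transition state of the trifluoromethyl member, 1.00, is larger than that at the transition state of the methyl member, 0.89. Where along the path do the saddle points lie? By the optimised structures, the transition state is early in both members.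

Where does the step end? For the products, the reaction energy in electronic energy between the separate, relaxed molecules of the two sides at ωB97M-V/def2-TZVP//B3LYP-D3(BJ)/def2-SVP in the gas phase for the trifluoromethyl member, -67.5 kcal/mol, is lower than that for the methyl member, -62.8 kcal/mol. One check remains, the barriers at the level of the geometries themselves: the barrier in electronic energy above the separated molecules at B3LYP-D3(BJ)/def2-SVP in the gas phase for the trifluoromethyl member, -5.7 kcal/mol, is lower than that for the methyl member, 1.6 kcal/mol.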